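`CC(C)/[CH:8]=[S+:6]/[O-:2].FC(F)(F)[C:9]#[CH:5]>>CC(C)[C@H:8]1[S:6][O:2][C:9](C(F)(F)F)=[CH:5]1`

`FC(F)(F)c1cccc(/[CH:8]=[S+:6]/[O-:2])c1.FC(F)(F)[C:9]#[CH:5]>>FC(F)(F)c1cccc([C@H:8]2[S:6][O:2][C:9](C(F)(F)F)=[CH:5]2)c1`

As drawn, from left to right, either reaction is a 1,3-dipolar cycloaddition of a sulfine (a thiocarbonyl oxide) to an alkyne.

The single change between the two structures is the group on C8: an isopropyl group in the isopropyl member, a 3-(trifluoromethyl)phenyl group in the 3-(trifluoromethyl)phenyl member. The isopropyl group is attached to C8 through its central carbon. The aryl group is attached through a ring carbon, and the trifluoromethyl group on that ring stands meta to this carbon. In each sulfine, C8 also bears one hydrogen and is doubly bonded to the sulfur atom S6, which carries the oxygen atom O2; S6 has the formal positive charge and O2 the formal negative charge. The partner in both members is the same terminal alkyne, in which C5 bears a hydrogen, C9 bears a trifluoromethyl group, and C5 and C9 are triply bonded. In both members two bonds form, C8-C5 and O2-C9. C8-S6 drops to a single bond, and C5-C9 drops to a double bond. No bond breaks as drawn. The changed group sits directly on an atom that gains a bond: C8 is one end of C8-C5. Each product is a ring of five atoms, running from C8 through S6, O2, C9 and C5 back to C8. The ring double bond lies between C5 and C9, and C8 is a stereocentre.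

The geometries come from B3LYP-D3(BJ)/def2-SVP for both levels; no lower barrier is named where the two lie within 1.0 kcal/mol; the two barriers have the same kind of zero: the separated molecules; every barrier below is an electronic energy in the gas phase.

At M06-2X/def2-TZVP the barrier is 19.3 kcal/mol for the isopropyl member and 18.1 kcal/mol for the 3-(trifluoromethyl)phenyl member; between the two lies a gap of 1.2 kcal/mol, the 3-(trifluoromethyl)phenyl member being the lower.

For the isopropyl member the barrier at ωB97M-V/def2-TZVP is 19.2 kcal/mol, for the 3-(trifluoromethyl)phenyl member it is 17.3 kcal/mol, a gap of 1.9 kcal/mol with the 3-(trifluoromethyl)phenyl member as the lower.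

From M06-2X/def2-TZVP to ωB97M-V/def2-TZVP the isopropyl member's barrier moves by -0.1 kcal/mol and the 3-(trifluoromethyl)phenyl member's by -0.8 kcal/mol; the 3-(trifluoromethyl)phenyl member's barrier less the isopropyl member's makes a gap of -1.2 kcal/mol before the change and of -1.9 kcal/mol after, a move of 0.7 kcal/mol.

Taking the counted pairs of the class together, 566 pairs of 461 reactions, a gap moves by 0.2 kcal/mol in the median where a barrier moves by 0.6 kcal/mol (sizes alone), and by 0.5 kcal/mol or less in eight pairs of ten; of the 259 pairs whose gap is called at M06-2X/def2-TZVP, the order at ωB97M-V/def2-TZVP is the same in 251, the reverse in none and too close to call in 8; this pair is one of those counted.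

Should a further pair of this class come up, what the gap is at M06-2X/def2-TZVP serves as the estimate at ωB97M-V/def2-TZVP, and eight of ten stay within 0.5 kcal/mol of that; against a gap's 0.2 kcal/mol, a barrier's own median move is 0.6 kcal/mol: twice as much or more; these numbers leave aside how near either level comes to the truth.

Worked on this pair: a move of 0.7 kcal/mol, beyond the allowance of 0.5 kcal/mol; the order of the two holds, with the 3-(trifluoromethyl)phenyl member the lower at M06-2X/def2-TZVP as at ωB97M-V/def2-TZVP.

How often such an estimate holds was counted on some computed cases of the class; for further cases it may hold less often.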